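`COC(=O)[C@@:9]12C[C@H](Br)[C@@H:7]([CH:4]=[CH:2]1)[O:5][C:8]2=O`

A methyl ester group sits on C9, and the carbon next to C7 bears bromine: `COC(=O)[C@@:9]12C[C@H](Br)[C@@H:7]([CH:4]=[CH:2]1)[O:5][C:8]2=O>>COC(=O)[C:9]1=[CH:2][CH:4]=[CH:7][C@@H](Br)C1.O=[C:8]=[O:5]`. The step drawn here, read from left to right, is a retro-Diels-Alder loss of carbon dioxide from the bicyclic adduct of a 2-pyrone and an alkene. The reactant `COC(=O)[C@@:9]12[CH:2]=[CH:4][C@@H:7]([O:5][C:8]1=O)[C@@H](Br)C2` has C9 and C7 as its bridgeheads, joined by three bridges of two atoms each. One bridge is C2 and C4, linked by a double bond. The second is a methylene carbon and the bromine-bearing carbon. The third is C8 and O5, and C8 also carries a carbonyl oxygen. C2, C4 and C7 each bear one hydrogen. The product side holds two molecules. One is `COC(=O)[C:9]1=[CH:2][CH:4]=[CH:7][C@@H](Br)C1`, a ring of six carbons. The other is `O=[C:8]=[O:5]`, carbon dioxide, built from C8, O5 and the carbonyl oxygen. Two bonds break: C9-C8 and C7-O5. No new link joins atoms that stand apart in the reactant. The remaining changes are changes of order between atoms already joined: C9-C2 rises to a double bond, C4-C7 rises to a double bond, C2-C4 drops to a single bond, and O5-C8 rises to a double bond. The two levels differ in how the energy is computed, not in the structures: the geometries are those of B3LYP-D3(BJ)/def2-SVP; the comparison is of electronic energies in the gas phase; each reaction energy is taken between the separate, relaxed molecules of the two sides. For this step the calculation gives a reaction energy of -13.2 kcal/mol at B3LYP-D3(BJ)/def2-SVP and of -9.6 kcal/mol at ωB97M-V/def2-TZVP; that is a shift of +3.6 kcal/mol. Among the 384 steps counted for this class, the same change of level shifts the reaction energy by +1.5 kcal/mol in the median, by +0.7 kcal/mol to +2.7 kcal/mol in eight of ten; this step is among those counted and lies over that span. For a further step in this class, the class's rule gives that step's reaction energy at ωB97M-V/def2-TZVP as the one at B3LYP-D3(BJ)/def2-SVP plus 1.5 kcal/mol, allowing 1.2 kcal/mol, as far as that span reaches from the median; it is the shift's spread that the margin measures: how near either level comes to the true value is another matter. Worked on this step, -13.2 kcal/mol plus 1.5 kcal/mol makes -11.7 kcal/mol, where ωB97M-V/def2-TZVP gives -9.6 kcal/mol, 2.1 kcal/mol away, outside the margin.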